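How high is the barrier of this step, and from where do we count it?

Start with the drawing: `CC[C:2]1=[CH:5][CH:6]=[CH:3]C1.CC(=O)OC[CH:9]=[O:1]>>CC[C@:2]12C[C@H:3]([CH:6]=[CH:5]1)[C@@H:9](COC(C)=O)[O:1]2`. On the left, the five-membered ring of `CC[C:2]1=[CH:5][CH:6]=[CH:3]C1` carries an ethyl group on C2, and C3, at the other end of the diene, bears only a hydrogen. C2 and C3 are both bonded to the ring's methylene carbon. In `CC(=O)OC[CH:9]=[O:1]`, C9 is the aldehyde carbon, double-bonded to O1, and it carries the acetoxymethyl group.

Two bonds form: C3-C9 and C2-O1. In the diene, C3-C6 and C5-C2 each drop to a single bond and C6-C5 rises to a double bond, while C9-O1 drops to a single bond. The reacting atoms form a ring of six atoms at the transition state. The step drawn here, read from left to right, is a hetero-Diels-Alder reaction of a diene with a heterodienophile.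

What might one predict from these structures alone? The forecaster reasoned that the strong and polarised carbon-oxygen pi bond would make this aldehyde a poor partner without a catalyst. It reasoned that the acetoxymethyl group would lower the carbonyl's acceptor orbital slightly and so trim the barrier a little. The forecaster assumed that the ring would lock the diene in its reactive geometry and help the barrier as well. For the whole step, one would expect energy to be released on trading a carbon-carbon pi bond and a carbon-oxygen pi bond for two sigma bonds. The forecaster thought that this gain would be smaller than in an all-carbon case and that the bicyclic product would give some of it back.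

Now to the calculation. What follows is electronic energy at ωB97M-V/def2-TZVP on geometries from B3LYP-D3(BJ)/def2-SVP in the gas phase, with each barrier counted from the separated molecules, wherever nothing else is named. On that footing the saddle point stands at a barrier of 16.7 kcal/mol in electronic energy above the separated molecules at ωB97M-V/def2-TZVP//B3LYP-D3(BJ)/def2-SVP in the gas phase. The blind forecast of 24.0 kcal/mol for the barrier in electronic energy above the separated molecules at ωB97M-V/def2-TZVP//B3LYP-D3(BJ)/def2-SVP in the gas phase was 7.3 kcal/mol too high.

The two partners can also sit together as a complex, the minimum at the reactant end of the path, and that zero brings a barrier of 21.3 kcal/mol in electronic energy above the complex of the two partners at ωB97M-V/def2-TZVP//B3LYP-D3(BJ)/def2-SVP in the gas phase. The gap between the two zeros can be asked of the level that made the geometries as well. Counted from the complex of the two partners the barrier in electronic energy at B3LYP-D3(BJ)/def2-SVP in the gas phase is 7.0 kcal/mol higher than counted from the separated molecules. One caution: in a basis of this size each partner borrows the other's basis functions once the two are close, which lowers the complex and the transition state by a few kcal/mol against the separated molecules (basis-set superposition).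

Next comes the level of theory. One set of structures, the saddle point and the minima on both sides as optimised at B3LYP-D3(BJ)/def2-SVP, gives a barrier in electronic energy above the separated molecules in the gas phase of 12.9 kcal/mol at B3LYP-D3(BJ)/def2-SVP, 19.3 kcal/mol at B3LYP/6-31G(d), 11.3 kcal/mol at B3LYP-D3(BJ)/6-31G(d), 18.5 kcal/mol at ωB97X-D/def2-TZVP and 16.7 kcal/mol at ωB97M-V/def2-TZVP. Take the shifts one at a time. With B3LYP-D3(BJ)/def2-SVP as the reference, B3LYP/6-31G(d)//B3LYP-D3(BJ)/def2-SVP gives a barrier, counted from the separated molecules, that is 6.4 kcal/mol higher, in electronic energy in the gas phase, and with B3LYP-D3(BJ)/def2-SVP as the reference, B3LYP-D3(BJ)/6-31G(d)//B3LYP-D3(BJ)/def2-SVP gives a barrier, counted from the separated molecules, that is 1.6 kcal/mol lower, in electronic energy in the gas phase. One more shift completes the set: with B3LYP-D3(BJ)/def2-SVP as the reference, ωB97X-D/def2-TZVP//B3LYP-D3(BJ)/def2-SVP gives a barrier, counted from the separated molecules, that is 5.6 kcal/mol higher, in electronic energy in the gas phase.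

That leaves where the step leads. The path ends with a -11.0 kcal/mol reaction energy in electronic energy between the minima at the two ends of the path at ωB97M-V/def2-TZVP//B3LYP-D3(BJ)/def2-SVP in the gas phase. The same path also shows a -6.1 kcal/mol reaction energy in electronic energy between the minima at the two ends of the path at B3LYP-D3(BJ)/def2-SVP in the gas phase. The full step comes to a -15.7 kcal/mol reaction energy in electronic energy between the separate, relaxed molecules of the two sides at ωB97M-V/def2-TZVP//B3LYP-D3(BJ)/def2-SVP in the gas phase. The blind forecast of -13.0 kcal/mol for the reaction energy in electronic energy between the separate, relaxed molecules of the two sides at ωB97M-V/def2-TZVP//B3LYP-D3(BJ)/def2-SVP in the gas phase was 2.7 kcal/mol too high. This step's numbers are for its exo transition state, which lies above the endo one.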